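`C[C:7]#[N+:9][N-:3]/[C:4](C)=[N:6]/c1ccc([N+](=O)[O-])cc1`

Take the bonds C7-N6, N3-C4, C7-N9 and C4-N6, and hold them against the reaction on the board: `C[C:7]#[N+:9][N-:3]/[C:4](C)=[N:6]/c1ccc([N+](=O)[O-])cc1>>C[c:7]1[n:9][n:3][c:4](C)[n:6]1-c1ccc([N+](=O)[O-])cc1`. Which of them has to be made? Only C7-N6: on the left, you find C7 and N6 at the two ends of an open chain, and on the right they are joined. Nothing here breaks outright; the other three bonds stay in place and change their order.

Walk along the chain with me. C7 carries a methyl group and is joined to N9 by a triple bond. N9 bears a formal plus charge, and its neighbour N3 bears a formal minus charge. N3 is joined by a single bond to C4, which carries another methyl group and a double bond to N6. N6 holds the nitrophenyl group, and that group comes through the reaction unchanged.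

What does the product look like? It is a five-membered ring of two carbons and three nitrogens, a triazole, with a methyl group on each carbon and the nitrophenyl group on the nitrogen between those carbons.

Now write that ring with localised double bonds and read the changes off. C7-N6 forms and closes the ring. C7-N9 drops from a triple to a double bond. N3-C4 rises to a double bond. C4-N6 drops to a single bond.

What happens to the formal charges? You see a plus on N9 and a minus on N3 on the left, and on the right both are gone; the nitro group keeps its own pair. No hydrogen moves and no atom leaves, so reactant and product are isomers.

How high is the barrier on the way from the open chain to the ring?

Each number in a solvent rests on single points at the gas-phase geometries, in electronic energy at B3LYP-D3(BJ)/def2-SVP, and is set against the gas phase; the barrier is counted from the minimum at the reactant end of the path; up to 0.5 kcal/mol counts as about the same. For this step the calculation finds a barrier of 5.8 kcal/mol in the gas phase. For acetonitrile, the conductor-like model raises the barrier by 0.7 kcal/mol; SMD raises it by 0.8 kcal/mol. For toluene, the conductor-like model raises the barrier by 0.4 kcal/mol; SMD raises it by 0.6 kcal/mol: the first counts as about the same as in the gas phase. Between the two solvents in the conductor-like model the barrier differs by 0.3 kcal/mol, which counts as about the same. Charges are IAO charges. The labelled atoms are the methyl-bearing carbons C7 and C4, the nitrogens N9 and N3 between them, and the aryl-bearing nitrogen N6; the new bond among them is C7-N6, and N3-C4, C7-N9 and C4-N6 change their order. The labelled atoms bear about as much charge, whatever its sign, at the transition state as at the reactant end of the path. Of every 100 steps computed alike whose labelled atoms bear about as much charge, signs aside, at the transition state, acetonitrile in the conductor-like model lowers the barrier in 46, leaves it about the same in 36 and raises it in 18: this step is one of the 18 with the higher barrier; in SMD acetonitrile raises this step's barrier.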